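`COc1cccc([C:6](=[O:7])/[CH:8]=[C:9](/C)[O:4][SiH3:5])c1`

An aryl ring with a methoxy group meta to its point of attachment sits on C6, a single hydrogen sits on C8, and a methyl group and O4 sit on C9 in this step: `COc1cccc([C:6](=[O:7])/[CH:8]=[C:9](/C)[O:4][SiH3:5])c1>>COc1cccc(/[C:6]([O:7][SiH3:5])=[CH:8]/[C:9](C)=[O:4])c1`.

As drawn, from left to right, this step is a 1,5-shift of a silyl group between the two oxygens of a silyl enol ether of a 1,3-dicarbonyl compound.

The reactant `COc1cccc([C:6](=[O:7])/[CH:8]=[C:9](/C)[O:4][SiH3:5])c1` has a chain of three carbons, C6, C8 and C9, with an oxygen at each end. C6 is a ketone carbon: it carries O7 by a double bond, the aryl ring, and C8 by a single bond. C8 is joined to C9 by a double bond. C9 carries the methyl group and, by a single bond, O4. O4 carries Si5, a silicon atom with three hydrogens, and O7 has no partner beyond C6. As drawn, the two oxygens stand at the ends of the chain O4, C9, C8, C6, O7, and Si5 is bonded to one end of that chain.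

Between reactant and product, one bond to silicon forms and one breaks. O7-Si5 is the new bond, and O4-Si5 breaks. In the same step the other four bonds of the chain change: C6-C8 rises to a double bond, C9-O4 rises to a double bond, O7-C6 drops to a single bond, and C8-C9 drops to a single bond. The aryl ring, its methoxy group, the methyl group, the hydrogen on C8 and the three hydrogens on Si5 keep their bonds as drawn.

What is new in the product `COc1cccc(/[C:6](=[CH:8]/[C:9](C)=[O:4])[O:7][SiH3:5])c1` is a ketone at C9, beside the methyl group, and a silyl enol ether at C6, where O7 now bears Si5 and the aryl ring stays on C6.

In this class one molecule passes through the saddle point; level, geometries and harmonic frequencies: B3LYP-D3(BJ)/def2-SVP; an ideal gas, 298.15 K, 1 atm; barriers count from the reactant at its lowest located minimum.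

A Gibbs free energy of activation adds to the electronic barrier the changes in zero-point energy, thermal enthalpy and, times minus the temperature, entropy.

A correction of +0.7 kcal/mol leads from 4.3 kcal/mol in electronic energy to 5.0 kcal/mol in free energy.

The entropy term alone comes to +1.5 kcal/mol: a single molecule keeps its translation and nearly all its rotation on the way to the saddle point.

Four in five of 106 counted reactions of the class show a correction from +0.4 kcal/mol to +2.2 kcal/mol, median +1.2 kcal/mol; here it lies inside that range.

What to try on a further reaction of the class: add 1.2 kcal/mol, allow a margin of 1.0 kcal/mol; at least four cases in five stayed inside that.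

This reaction's own sum, 5.5 kcal/mol, misses the computed 5.0 kcal/mol by 0.5 kcal/mol: inside the margin.

How often such an estimate holds was counted on some computed cases of the class; for further cases it may hold less often.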